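How far along its path does the saddle point lie for this ring closure, and where does it stand among steps of its kind: `CO/[CH:9]=[CH:5]/CCC/[CH:6]=[C:4](\C(F)(F)F)[CH:1]=[CH2:3]>>CO[C@@H:9]1[CH2:3][CH:1]=[C:4](C(F)(F)F)[C@H:6]2CCC[C@H:5]21`?

Good question, and we start with the bonds. Two bonds have to be made, C3-C9 and C6-C5. C3-C1 drops to a single bond, C4-C6 drops to a single bond, C9-C5 drops to a single bond, and C1-C4 rises to a double bond. The step drawn here, read from left to right, is an intramolecular Diels-Alder reaction.

Now read the reactant slowly, from the left of its labelled string. A methoxy group sits on C9, which also carries one hydrogen. C9 is double-bonded to C5, and C5 carries one hydrogen as well. From C5 a chain of three methylene groups runs to C6. C6 carries one hydrogen and is double-bonded to C4. C4 bears the trifluoromethyl group and is joined by a single bond to C1. C1 carries one hydrogen and is double-bonded to C3, a methylene end with two hydrogens. So C3, C1, C4 and C6 make up the diene, C9 and C5 make up its two-carbon partner, and the chain links the two within one molecule.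

Look next at what stands on the reacting atoms. The trifluoromethyl group sits on an inner carbon of the diene, C4, right next to C6. The methoxy group sits on C9, an end of the partner. The new bond C3-C9 joins the methylene end to the carbon with the methoxy group. The new bond C6-C5 joins the two carbons that hold the ends of the chain.

No sigma bond is broken and no atom leaves, so reactant and product are isomers. In the product, C3 is a methylene group between C9 and C1, and the methoxy group is still on C9. The double bond of the product lies between C1 and C4, with the trifluoromethyl group still on C4. Going round from C9 you pass C3, C1, C4, C6 and C5 and return to C9. The chain closes a second ring through C5 and C6, so the product is a six-membered ring fused to a five-membered ring. C9, C6 and C5 are drawn as stereocentres.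

Energies are electronic, at B3LYP-D3(BJ)/def2-SVP in the gas phase, counted from the minimum at the reactant end of the path; how far a bond has come means the share made of its change in Wiberg bond order between the path's two ends. The step has a barrier of 19.4 kcal/mol and a reaction energy of -34.7 kcal/mol. At the saddle point C3-C9 measures 2.43 Å (bond order 0.29) and C6-C5 measures 2.09 Å (bond order 0.44). 38%: so far, on the mean, the two forming bonds have come at the saddle point; over 166 steps of the class, computed alike, the median is 35%, and the middle eight tenths run from 33% to 38%: this step lies at the upper edge of that span. Cut in two at their median reaction energy, -36.3 kcal/mol, these steps part so: the more downhill half has its saddle points at a median of 34%, the other half at 37%: in this class the bonds have come less far at the saddle points of the more downhill steps; this step is of the less downhill half. Its class beside two others computed alike, in the order of their median reaction energies; each gives that median and the median of how far the bonds have come at the saddle points: this step's own class, 166 steps: -36.3 kcal/mol, 35%; 43 steps of the kind a 4 pi electrocyclic ring closure of a pentadienyl cation: -19.5 kcal/mol, 29%; 34 steps of the kind a [2+2] cycloreversion of a beta-lactam to an alkene and an isocyanate: +13.8 kcal/mol, 66%.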